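Note to self: the forecaster could see the structures and which bonds change, but it could see no number from the calculation. The reaction as drawn: `c1c(ccc(c1)O)-c1n2c(C(Nc3ccc(O)cc3)=O)c[n:5]cc2nn1.[CH2:2](c1ccc(cc1)F)[Br:4]>>c1cc(ccc1O)-c1n2c(C(=O)Nc3ccc(cc3)O)c[n+:5]([CH2:2]c3ccc(F)cc3)cc2nn1.[Br-:4]`. The step is an SN2 attack on an alkyl halide by the ring nitrogen of a pyridine-type ring. Reading the drawing: the substrate is a fused pair of rings, a six-membered ring with two nitrogens joined to a five-membered ring with three nitrogens. The six-membered ring carries an amide whose nitrogen bears a para-hydroxyphenyl group, and the five-membered ring carries a second para-hydroxyphenyl group. N5 is the ring nitrogen with no substituent in the reactant. C2 is the methylene carbon between the fluorinated ring and Br4. N5-C2 forms and C2-Br4 breaks. Two neutral molecules stand on the left; a ring cation and a bromide anion stand on the right.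

The forecaster reasoned that turning two neutral molecules into a charged pair should cost energy. It reasoned that N5 should be a weak nucleophile because the fused ring and the amide would draw density from its lone pair. The forecaster expected the benzylic carbon and the good leaving group to make up for part of that. It also expected attraction between the fluorinated ring and the large fused system to lower the apparent barrier. The forecaster concluded that the barrier should come from a balance of these factors. It pictured the carbon-bromine bond stretched well beyond its normal length, and it expected the forming N5-C2 bond to be somewhat long.

The energies and coordinates stem from a neural network potential named OrbMol v2. For the energies, barriers start from the separate molecules, as gas-phase electronic energy, save where noted. The climb comes out as a barrier of 27.3 kcal/mol. The blind forecast of 22.0 kcal/mol for the barrier lay 5.3 kcal/mol too low. The barrier rests on one starting conformer.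

Now the geometry of the saddle point. The three reacting atoms show an angle N5-C2-Br4 of 167° at the transition state. GFN2-xTB provided charges and Wiberg bond orders. The two changing bonds come with a bond order of 0.44 for N5-C2 at the transition state and a bond order of 0.37 for C2-Br4. As for the two partners, the substrate has given up charge at the saddle point, and the fluorobenzyl bromide has taken up charge at the saddle point.

Next, the distances, with the breaking bond taken up here. The reactant has C2-Br4 at 1.96 Å at the reactant end of the path. Beside that picture stands C2-Br4 measuring 2.61 Å at the saddle. The forecast of 2.52 Å for C2-Br4 ended up 0.09 Å too short.

Now the new bond. The product has N5-C2 measuring 1.50 Å at the product end of the path. The saddle point picture gives N5-C2 measuring 1.89 Å at the saddle. The forecast of 2.05 Å for N5-C2 turned out 0.16 Å too long. The potential imitates ωB97M-V with def2-TZVPD.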